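Look at what sits around the reacting atoms before you think about any energy. The reactant `C1CC1/[CH:8]=[CH:2]\[CH2:6][O:7][CH:5]=[CH2:9]` is a chain in which O7 links a vinyl group, C5 and C9, to an allyl unit, C6, C2 and C8. C8 carries a cyclopropyl ring, a ring of three carbons, and the double bond between C2 and C8 is drawn cis. What has to happen to reach `C1CC1[C@@H:8]([CH2:9][CH:5]=[O:7])[CH:2]=[CH2:6]`? C9-C8 forms and O7-C6 breaks. C5-O7 rises to a double bond, C6-C2 rises to a double bond, C9-C5 drops to a single bond, and C2-C8 drops to a single bond. At the transition state the reacting atoms form a ring of six atoms, a chair.

How high would you put the climb from the drawing alone? A forecaster who saw only the structures reasoned that the cis double bond would push the cyclopropyl group into a pseudoaxial place in the chair. It expected this to set the barrier above that of an unsubstituted allyl vinyl ether. For the reaction energy, the forecaster argued that trading the carbon-oxygen single bond for a carbonyl group should release energy. It thought that the conjugation of the cyclopropyl group with the double bond would be lost in the product, and that this would take something away from the release.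

Now you need a convention: barriers are counted from the reactant at its lowest located minimum; unless something else is named they are given in electronic energy, in the gas phase, at ωB97M-V/def2-TZVP//B3LYP-D3(BJ)/def2-SVP. For this saddle point the calculation finds a 33.6 kcal/mol barrier in electronic energy above the reactant at its lowest located minimum at ωB97M-V/def2-TZVP//B3LYP-D3(BJ)/def2-SVP in the gas phase. The blind forecast of 29.0 kcal/mol for the barrier in electronic energy above the reactant at its lowest located minimum at ωB97M-V/def2-TZVP//B3LYP-D3(BJ)/def2-SVP in the gas phase lies 4.6 kcal/mol under the calculated value. On the energy of the whole step, the blind forecast of -17.0 kcal/mol for the reaction energy in electronic energy between the separate, relaxed molecules of the two sides at ωB97M-V/def2-TZVP//B3LYP-D3(BJ)/def2-SVP in the gas phase lies 1.1 kcal/mol under the calculated value and counts as a hit.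

Is that the only figure you can quote for this saddle point? There are several, one for each kind of energy. Zero-point energy is the vibrational energy that a molecule keeps even in its lowest vibrational state. With it included you get a 32.1 kcal/mol barrier in electronic energy with zero-point energy above the reactant at its lowest located minimum at ωB97M-V/def2-TZVP//B3LYP-D3(BJ)/def2-SVP in the gas phase. The thermal terms come next, and going from electronic energy to enthalpy at B3LYP-D3(BJ)/def2-SVP in the gas phase lowers the barrier, counted from the reactant at its lowest located minimum, by 1.9 kcal/mol. What does the free energy do? Here going from electronic energy to free energy (harmonic, 1 atm) at B3LYP-D3(BJ)/def2-SVP in the gas phase moves the barrier, counted from the reactant at its lowest located minimum, by 0.2 kcal/mol, which counts as about the same. Treat the low modes differently and you obtain a 33.0 kcal/mol barrier in free energy (low modes after Grimme, 1 atm) above the reactant at its lowest located minimum at ωB97M-V/def2-TZVP//B3LYP-D3(BJ)/def2-SVP in the gas phase. Finally change the standard state, and the harmonic treatment yields a 33.8 kcal/mol barrier in free energy (harmonic, 1 M) above the reactant at its lowest located minimum at ωB97M-V/def2-TZVP//B3LYP-D3(BJ)/def2-SVP in the gas phase.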